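A: Which bonds have to be made and broken in `Cl[C:6]#[N+:4][O-:7].O=C(OCc1ccccc1)[CH:3]=[CH2:9]>>O=C(OCc1ccccc1)[C@H:3]1[O:7][N:4]=[C:6](Cl)[CH2:9]1`, and what does each molecule bring to them?

B: The bonds to make are C6-C9 and O7-C3. On the left of the arrow, C6-N4 is a triple bond and C9-C3 is a double bond. The step drawn here, read from left to right, is a 1,3-dipolar cycloaddition of a nitrile oxide to an alkene. The nitrile oxide is `[O-:7][N+:4]#[C:6]Cl`. Its chain of three atoms runs from O7, with a negative formal charge, through N4, with a positive formal charge, to C6, and C6 bears a chlorine atom. The alkene is `[CH2:9]=[CH:3]C(=O)OCc1ccccc1`. C9 is its methylene end, with two hydrogens. C3 bears one hydrogen and the ester group, whose carbonyl carbon is joined to C3 and whose single-bonded oxygen carries a benzyl group. The product is `O=C(OCc1ccccc1)[C@@H:3]1[CH2:9][C:6](Cl)=[N:4][O:7]1`, one neutral molecule with no formal charges. It contains a ring of five atoms, in the sequence C3, O7, N4, C6, C9. The oxygen end of the nitrile oxide is now joined to the ester-bearing carbon, and its chlorine-bearing carbon to the methylene carbon. In the ring, C6-N4 is a double bond and C9-C3 is a single bond. C3 now bears four different groups, namely hydrogen, the ester group, O7 and C9, and the product is drawn with one defined configuration at that centre. The energies are electronic, in the gas phase; the geometries come from B3LYP-D3(BJ)/def2-SVP and stay the same at both levels; by reaction energy is meant the difference between the separate, relaxed molecules of the two sides. This step's reaction energy is -51.1 kcal/mol at B3LYP-D3(BJ)/def2-SVP and -46.8 kcal/mol at B3LYP-D3(BJ)/def2-TZVP; that is a shift of +4.3 kcal/mol. Among the 1,539 steps counted for this class, shifts run from +3.3 kcal/mol to +5.6 kcal/mol in eight cases of ten, with a median of +4.4 kcal/mol; this step, one of those counted, lies inside that span. With a further step of this class in hand, the class's rule gives its reaction energy at B3LYP-D3(BJ)/def2-TZVP as the one at B3LYP-D3(BJ)/def2-SVP plus 4.4 kcal/mol; the margin is 1.2 kcal/mol (how far the span above reaches from its median); what the margin covers is the shift's spread among the counted steps, not the error of either level. For this step the rule yields -51.1 kcal/mol plus 4.4 kcal/mol, that is -46.7 kcal/mol; the calculation at B3LYP-D3(BJ)/def2-TZVP has -46.8 kcal/mol; the difference, 0.1 kcal/mol, is inside the margin. With the geometries unchanged, a better level, ωB97M-V/def2-TZVP, gives this step a reaction energy of -58.1 kcal/mol.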